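`O=[C:6]1[CH:3]=[C:9](C(F)(F)F)[C@H:7]1Oc1ccccc1`

Of the bonds at stake in this step, C6-C7 breaks, C6-C3 rises to a double bond, C9-C7 rises to a double bond, and C3-C9 drops to a single bond. Nothing else in the carbon skeleton changes its connections, and no bond appears between atoms that were apart. The whole change is written `O=[C:6]1[CH:3]=[C:9](C(F)(F)F)[C@H:7]1Oc1ccccc1>>O=[C:6]=[CH:3]/[C:9](C(F)(F)F)=[CH:7]\Oc1ccccc1`.

The reactant, `O=[C:6]1[CH:3]=[C:9](C(F)(F)F)[C@H:7]1Oc1ccccc1`, is a ring of four carbon atoms with a carbonyl group as one ring member. Going round the ring, C6 is the carbonyl carbon and C3 bears one hydrogen. C9 carries the trifluoromethyl group. C7 is joined to both C9 and C6, and it carries one hydrogen and the phenoxy group, attached through its oxygen. C7 is also the one stereocentre of the molecule as drawn. The ring bond that breaks thus joins the carbonyl carbon to the carbon bearing the phenoxy group, and the ring double bond stands opposite it. Both substituents sit on reacting atoms, and these two atoms are neighbours in the ring.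

The product, `O=[C:6]=[CH:3]/[C:9](=[CH:7]\Oc1ccccc1)C(F)(F)F`, is an open chain of four carbon atoms in the order C6, C3, C9, C7. C6 stands at one end with its oxygen, in a cumulated unit of oxygen and two carbons. C3 keeps its hydrogen and links that unit to C9. C9 keeps the trifluoromethyl group, now on an interior carbon of the chain. C7 stands at the other end and keeps both its hydrogen and the phenoxy group. It is no longer a stereocentre. The drawing places the phenoxy group on the same side of the double bond between C9 and C7 as C3, and opposite the trifluoromethyl group.

35 reactions that we have computed ourselves make up a card of this reaction's class: each, as drawn, an electrocyclic ring opening of a cyclobutenone to a vinylketene, each with a path that joins its two ends; all of them are computed here along the path that forms the new stereogenic double bond in the (E) form, have a group bound through O, N, S or Se as their varied group, and have 12 to 16 non-hydrogen atoms in all. The level is ωB97M-V/def2-TZVP//B3LYP-D3(BJ)/def2-SVP in the gas phase, the energies are electronic, and a barrier counts from the minimum at the reactant end of the path. The card's barriers have a median of 28.8 kcal/mol; eight of ten lie between 22.3 kcal/mol and 35.6 kcal/mol. Tried on its own members, each left out in turn, the median of the others misses the calculated barrier by 4.4 kcal/mol on the mean; 31% of these estimates lie within two kcal/mol. Left out in its turn, this reaction is given 28.7 kcal/mol. The barrier from the calculation itself is 35.3 kcal/mol. This barrier lies inside the span in which eight of ten of the card's barriers lie. The estimate came out 6.6 kcal/mol too low, a miss larger than the card's mean error of 4.4 kcal/mol. At the saddle point, C6-C7: between 2.11 Å and 2.20 Å in eight of ten of the card's reactions, 2.16 Å by the card's estimate, 2.09 Å in the calculation. By how far its bonds have changed, this is a central transition state.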